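In `CCC[C@H:6]([CH:7]=[CH2:5])[O:1][C:2](C)=[CH2:8]` the oxygen O1 sits between two carbon frameworks. On one side it is bonded to C6, which carries a propyl chain and a vinyl group made of C7 and the terminal methylene C5. On the other side it is bonded to C2, which carries a methyl group and a double bond to the terminal methylene C8. The product is `CCC/[CH:6]=[CH:7]/[CH2:5][CH2:8][C:2](C)=[O:1]`, a ketone with an alkene in its chain.

Which bonds must change? C8-C5 forms and O1-C6 breaks. C2-O1 rises to a double bond, and so does C6-C7. C8-C2 drops to a single bond, and so does C7-C5. The six reacting atoms form a ring at the transition state, and on the path followed here that ring is a boat.

What would one expect from the structures alone? The forecaster reasoned that the boat would bring the methyl group on C2 and the propyl group on C6 toward each other across the ring. It reasoned that overlap at the new carbon-carbon bond would be poorer than in a chair, so the barrier should lie above that of the chair. The forecaster thought that the carbon-oxygen bond would give way ahead of carbon-carbon bond formation, because the allylic fragment and the propyl group on C6 should support a loosened bond there. The forecaster pictured a pericyclic process and expected a single stage with no hidden intermediate. The forecaster argued that turning an enol ether into a ketone should release much energy, so the transition state should be early.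

Two conventions are needed to follow the path: energies are given in electronic energy at B3LYP-D3(BJ)/def2-SVP in the gas phase, unless something else is named, and a barrier is counted from the minimum at the reactant end of the path, and bond orders are Wiberg bond orders in the IAO basis.

Where do the two sigma bonds stand near the reactant end of the stretch? In the calculation, at 3% of the stretch of the path in which the bonds change the electronic energy at B3LYP-D3(BJ)/def2-SVP in the gas phase is 14.7 kcal/mol above the minimum at the reactant end of the path, with C8-C5 at 2.81 Å (bond order 0.03), O1-C6 at 1.51 Å (0.84).

How high is the top? The path passes over a barrier in electronic energy above the minimum at the reactant end of the path at B3LYP-D3(BJ)/def2-SVP in the gas phase that comes to 27.6 kcal/mol. A single-point energy on the same geometries yields a barrier in electronic energy above the minimum at the reactant end of the path at ωB97M-V/def2-TZVP//B3LYP-D3(BJ)/def2-SVP in the gas phase that comes to 34.0 kcal/mol. On the height, the blind forecast of 31.0 kcal/mol for the barrier in electronic energy above the minimum at the reactant end of the path at B3LYP-D3(BJ)/def2-SVP in the gas phase was 3.4 kcal/mol too high.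

Where on the stretch does that top lie? The transition state lies at 42% of the stretch of the path in which the bonds change. The blind forecast that the transition state would be early does not hold: judged by how far the bond changes have come, the transition state is central.

Which of the two sigma bonds has the lead? The computed bond orders show that O1-C6 is half changed at 36% of the stretch of the path in which the bonds change, whereas C8-C5 is half changed at 57% of that stretch. Now the sequence: the blind forecast that O1-C6 would change before C8-C5 along the path holds: along the path O1-C6 changes before C8-C5.

Is there any pause between the two changes? The forecast that the path would run in one stage holds: along the path the bonds change in one stage.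

What remains is the product end, where the thing to look at is the new carbon-carbon link and the gap between oxygen and its former partner: at 98% of the stretch of the path in which the bonds change the electronic energy at B3LYP-D3(BJ)/def2-SVP in the gas phase is 1.4 kcal/mol below the minimum at the reactant end of the path, with C8-C5 at 1.65 Å (bond order 0.92), O1-C6 at 2.42 Å (0.03).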